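`C[C:8](=[CH2:5])[CH-:1][N+:6]#[C:2]C1CCCC1>>C[C:8]1=[CH:1][N:6]=[C:2](C2CCCC2)[CH2:5]1`

`COC(=O)c1ccc([C:2]#[N+:6][CH-:1][C:8](C)=[CH2:5])cc1>>COC(=O)c1ccc([C:2]2=[N:6][CH:1]=[C:8](C)[CH2:5]2)cc1`

Each of the two reactions drawn here, read from left to right, is a 1,5-electrocyclisation of a C-vinyl nitrile ylide.

What stays the same in both reactions is the chain of reacting atoms. C5 is a terminal methylene carbon, joined by a double bond to C8; C8 carries a methyl group and is joined by a single bond to C1; C1 bears one hydrogen and the formal negative charge and is bonded to N6, which bears the formal positive charge; N6 is joined by a triple bond to C2. The new bond is C2-C5, and it links the two ends of this chain. No bond breaks as drawn. In the same step C8-C5 drops to a single bond, C1-C8 rises to a double bond, and C2-N6, drawn triple in the reactant, is drawn double in the product. Each product is a neutral molecule with a five-membered ring of four carbons and one nitrogen. Around that ring the atoms run C2, N6, C1, C8, C5, with the methyl group still on C8. The one group that is changed sits on C2, an atom of the new bond. In the cyclopentyl member C2 carries a saturated carbocycle through one of its ring carbons. In the 4-(methoxycarbonyl)phenyl member C2 carries a benzene ring directly, and the methyl ester stands on that ring para to C2.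

Electronic energy and the gas phase hold for every barrier here; both levels are asked on one set of geometries, optimised at B3LYP-D3(BJ)/def2-SVP; gaps of 1.0 kcal/mol or less are left uncalled; either member's barrier starts from the reactant at its lowest located minimum.

The cyclopentyl member's barrier stands at 14.4 kcal/mol and the 4-(methoxycarbonyl)phenyl member's at 13.8 kcal/mol at B3LYP/def2-SVP: the two lie 0.6 kcal/mol apart, too close to call.

The barriers at B3LYP-D3(BJ)/def2-SVP are 13.9 kcal/mol for the cyclopentyl member and 12.6 kcal/mol for the 4-(methoxycarbonyl)phenyl member; between the two lies a gap of 1.3 kcal/mol, the 4-(methoxycarbonyl)phenyl member being the lower.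

Set against B3LYP/def2-SVP, B3LYP-D3(BJ)/def2-SVP moves the cyclopentyl member's barrier by -0.5 kcal/mol and the 4-(methoxycarbonyl)phenyl member's by -1.2 kcal/mol; the 4-(methoxycarbonyl)phenyl member's barrier less the cyclopentyl member's makes a gap of -0.6 kcal/mol before the change and of -1.3 kcal/mol after, a move of 0.7 kcal/mol.

Across 112 counted pairs of 98 reactions in this class, by size, the median move is 1.1 kcal/mol for a barrier and 0.4 kcal/mol for a gap, and eight gaps of ten move by 0.8 kcal/mol or less; among the 61 pairs with a called gap at B3LYP/def2-SVP the order is the same at B3LYP-D3(BJ)/def2-SVP for 47, the other way round for none and too close to call for 14; this pair is among those counted.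

Should a further pair of this class come up, take the gap at B3LYP/def2-SVP as the estimate of the gap at B3LYP-D3(BJ)/def2-SVP, usually to within 0.8 kcal/mol; against a gap's 0.4 kcal/mol, a barrier's own median move is 1.1 kcal/mol: twice as much or more; these numbers leave aside how near either level comes to the truth.

With 0.7 kcal/mol, the move of this pair's gap lies within the 0.8 kcal/mol that eight of ten keep; at B3LYP/def2-SVP the two are too close to call; at B3LYP-D3(BJ)/def2-SVP the 4-(methoxycarbonyl)phenyl member has the lower barrier.

How often such an estimate holds was counted on some computed cases of the class; for further cases it may hold less often.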